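The step is `Br/[CH:6]=[CH:5]/[CH:9]=[CH2:7].O=C1C=CC(=O)[CH:3]=[C:2]1Br>>O=C1C=CC(=O)[C@@H:3]2[C@H:6](Br)[CH:5]=[CH:9][CH2:7][C@:2]12Br`. C6 carries a bromine at one end of the open chain, and C7 is the methylene end at the other. In the ring, C2 carries a bromine and C3 a hydrogen, and each of these two carbons stands next to a carbonyl group. Two bonds form: C7-C2 and C6-C3. C5-C6, C7-C9 and C2-C3 each drop to a single bond, and C9-C5 rises to a double bond.

The step drawn here, read from left to right, is a Diels-Alder reaction.

What might one foresee from these structures alone? One would expect the two carbonyl groups to pull electron density from C2 and C3. The forecaster reasoned that the bromine on C2 would add further withdrawal and make C3 the more electrophilic end. The forecaster judged that the bromine on C6 would leave the diene only modestly nucleophilic. Energy should be released because two strong single bonds would replace two pi bonds. The forecaster thought that the quaternary carbon C2 and a contact between the bromines on C2 and C6 would trim that gain, but was mistaken about the contact, as the drawn product has these bromines on opposite faces of the new ring.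

How high is the barrier? Unless something else is named, an energy here is an electronic energy at ωB97M-V/def2-TZVP on geometries from B3LYP-D3(BJ)/def2-SVP in the gas phase and a barrier is counted from the separated molecules. The saddle point stands at a barrier of 15.8 kcal/mol at ωB97M-V/def2-TZVP//B3LYP-D3(BJ)/def2-SVP in the gas phase, in electronic energy, above the separated molecules. The blind forecast of 16.0 kcal/mol for the barrier in electronic energy above the separated molecules at ωB97M-V/def2-TZVP//B3LYP-D3(BJ)/def2-SVP in the gas phase was 0.2 kcal/mol too high, which counts as a hit.

Does the starting point of the count matter? The two partners can form a complex, and the climb from that minimum comes out as a barrier of 19.1 kcal/mol at ωB97M-V/def2-TZVP//B3LYP-D3(BJ)/def2-SVP in the gas phase, in electronic energy, above the complex of the two partners.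

How far apart do the two zeros lie on the surface of the optimisation itself? Counted from the complex of the two partners the barrier in electronic energy at B3LYP-D3(BJ)/def2-SVP in the gas phase is 6.5 kcal/mol higher than counted from the separated molecules. One caution: in a basis of this size each partner borrows the other's basis functions once the two are close, which lowers the complex and the transition state by a few kcal/mol against the separated molecules (basis-set superposition).

What happens when the structures stay and the method changes? One set of structures, the saddle point and the minima on both sides as optimised at B3LYP-D3(BJ)/def2-SVP, gives a barrier in electronic energy above the separated molecules in the gas phase of 9.0 kcal/mol at B3LYP-D3(BJ)/def2-SVP, 13.4 kcal/mol at B3LYP-D3(BJ)/def2-TZVP, 12.2 kcal/mol at M06-2X/6-31G(d), 18.8 kcal/mol at ωB97X-D/def2-TZVP and 15.8 kcal/mol at ωB97M-V/def2-TZVP.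

Each of these values can be set against the starting one. Going from B3LYP-D3(BJ)/def2-SVP to B3LYP-D3(BJ)/def2-TZVP//B3LYP-D3(BJ)/def2-SVP, in electronic energy in the gas phase, raises the barrier, counted from the separated molecules, by 4.4 kcal/mol. Next, going from B3LYP-D3(BJ)/def2-SVP to M06-2X/6-31G(d)//B3LYP-D3(BJ)/def2-SVP, in electronic energy in the gas phase, raises the barrier, counted from the separated molecules, by 3.2 kcal/mol. Finally, going from B3LYP-D3(BJ)/def2-SVP to ωB97X-D/def2-TZVP//B3LYP-D3(BJ)/def2-SVP, in electronic energy in the gas phase, raises the barrier, counted from the separated molecules, by 9.8 kcal/mol.

Where does the step lead? The path spans a reaction energy of -41.5 kcal/mol at ωB97M-V/def2-TZVP//B3LYP-D3(BJ)/def2-SVP in the gas phase, in electronic energy, between the minima at the two ends of the path. The same path spans a reaction energy of -37.8 kcal/mol at B3LYP-D3(BJ)/def2-SVP in the gas phase, in electronic energy, between the minima at the two ends of the path. The step delivers a reaction energy of -44.7 kcal/mol at ωB97M-V/def2-TZVP//B3LYP-D3(BJ)/def2-SVP in the gas phase, in electronic energy, between the separate, relaxed molecules of the two sides. The blind forecast of -30.0 kcal/mol for the reaction energy in electronic energy between the separate, relaxed molecules of the two sides at ωB97M-V/def2-TZVP//B3LYP-D3(BJ)/def2-SVP in the gas phase was 14.7 kcal/mol too high.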